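For the step `CO[C:4]1=[N:1][C@H:5](c2cccc(C#N)c2)[CH2:9]1>>CO[C:4](/[N:1]=[CH:5]/c1cccc(C#N)c1)=[CH2:9]`, which bonds change, and what do its barrier at two levels of theory and the figures of its class say for a next step of that class?

C9-C5 has to be broken, and it is the one bond that breaks. C9-C4 rises to a double bond, N1-C5 rises to a double bond, and C4-N1 drops to a single bond.

As drawn, from left to right, this step is a four-electron ring opening of a 1-azetine.

The four-membered ring of the reactant runs N1, C4, C9, C5 and back to N1, and its one double bond is C4-N1. C4 carries a methoxy group, so it is bonded to oxygen, N1 and C9. N1 has no substituent and is bonded to C4 and C5 alone. C5 is the stereocentre of the reactant: besides N1 and C9, it bears one hydrogen and a phenyl ring with a cyano group in the meta position. C9 is a methylene group bonded to C4 and C5. The methoxy group and the aryl group therefore stand on the two ring carbons that flank N1, and the bond to be broken joins the aryl-bearing carbon to the methylene carbon. The methoxy group and the aryl group keep all their own bonds.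

The product is an open chain in which the four-membered ring and the stereocentre are gone. C9 is now a methylene end doubly bonded to C4, C4 bears the methoxy group and a single bond to N1, and C5, doubly bonded to N1, bears its hydrogen and the aryl group, drawn trans to C4.

Geometries from B3LYP-D3(BJ)/def2-SVP; on them electronic energies in the gas phase, barriers from the reactant at its lowest located minimum. The barrier of this step: 29.5 kcal/mol at B3LYP-D3(BJ)/def2-SVP; 28.4 kcal/mol at B3LYP-D3(BJ)/def2-TZVP; the move, -1.1 kcal/mol. Its class, 328 steps computed alike, has a median of -1.3 kcal/mol for that change, with eight of ten from -1.7 kcal/mol to -0.7 kcal/mol: this step lies inside that span. Add the class's median to a barrier at B3LYP-D3(BJ)/def2-SVP: in eight of ten or more of these steps the sum lay within 0.6 kcal/mol of the barrier at B3LYP-D3(BJ)/def2-TZVP; on a next step of the class allow for as much. For this step the sum is 28.2 kcal/mol and the barrier at B3LYP-D3(BJ)/def2-TZVP 28.4 kcal/mol: 0.2 kcal/mol apart, within the allowance.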